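As drawn, the reactant `C[C:6]1=[C:3](O)[C:5](=[O:9])[O:8]C1` is a five-membered ring that holds an ester linkage and one carbon-carbon double bond. C6 carries a methyl group and is joined to the ring methylene, which in turn is bonded to O8. C3 carries a hydroxyl group and sits between C6 and the carbonyl carbon C5, whose exocyclic oxygen is O9. In the product `C[C:6]1([C:3](O)=[C:5]=[O:9])C[O:8]1` the oxygen O8 has changed partners. The bond C5-O8 breaks and the bond C6-O8 forms, so that O8, C6 and the methylene carbon make up a three-membered ring. C3-C6 drops to a single bond and C5-C3 rises to a double bond, which leaves C3, C5 and O9 as a cumulated chain outside the small ring. The reacting atoms C6, C3, C5 and O8 form a ring of four atoms at the transition state.

From the structures alone, the forecaster reasoned that a conjugated ring is traded for a three-membered ether and a ketene. It reasoned that the step should therefore cost much energy, and that the transition state should look like the product. The forecaster mistakenly thought the hydroxyl group on C3 would push electron density toward C5 and loosen the acyl-oxygen bond; in the reactant, that group donates through the double bond toward C6 instead. It expected O8 to close onto C6 only once C5 was almost free, because C6 would have to pyramidalize and rotate to receive it. The motion was therefore expected to show a breaking phase and then a forming phase through a single transition state. For the height of the barrier the forecaster guessed a value typical of thermal ring contractions through ketene-like species.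

Two conventions are needed to follow the computed path. For what follows, energies are given in electronic energy at B3LYP-D3(BJ)/def2-SVP in the gas phase, unless something else is named, and a barrier is counted from the minimum at the reactant end of the path. Further, the bond orders are of Wiberg's kind, in the IAO basis and the charges are IAO charges.

At the reactant end of the bond-changing stretch, the thing to look at is where O8 stands relative to its two carbon partners: at 2% of the stretch of the path in which the bonds change the electronic energy at B3LYP-D3(BJ)/def2-SVP in the gas phase is 36.0 kcal/mol above the minimum at the reactant end of the path, with C6-O8 at 2.23 Å (bond order 0.02), C5-O8 at 1.50 Å (0.92). What to look at next is the same pair of contacts beyond the top of the profile, where at 73% of that stretch the energy is 82.7 kcal/mol, with C6-O8 at 1.71 Å (bond order 0.68), C5-O8 at 2.15 Å (0.20).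

Where does the top lie? According to the calculation, the transition state comes at 60% of the stretch of the path in which the bonds change. On this matter of position, the blind forecast that the transition state would be late holds: judged by how far the bond changes have come, the transition state is late. Each of the two bonds to O8 has its own midpoint along the stretch: C5-O8 is half changed at 39% of the stretch of the path in which the bonds change, and C6-O8 is half changed at 59% of that stretch. Regarding the sequence, the blind forecast that C5-O8 would change before C6-O8 along the path has the numbers leaning in its favor: they put C5-O8 ahead, though not by enough on every measure for a firm call. The forecast that the path would run in two stages does not hold: the path runs in one stage.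

How high is the climb? The path's own profile yields an 86.2 kcal/mol barrier in electronic energy above the minimum at the reactant end of the path at B3LYP-D3(BJ)/def2-SVP in the gas phase. A single-point evaluation on the same geometries gives an 88.0 kcal/mol barrier in electronic energy above the minimum at the reactant end of the path at ωB97M-V/def2-TZVP//B3LYP-D3(BJ)/def2-SVP in the gas phase. As for the height, the blind forecast of 55.0 kcal/mol for the barrier in electronic energy above the minimum at the reactant end of the path at B3LYP-D3(BJ)/def2-SVP in the gas phase was 31.2 kcal/mol too low.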